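Which bonds have to be made and broken, going by the atom labels, in `C[N+:8](=[CH2:7])[N-:5]C(=O)C(F)(F)F.C/[CH:2]=[CH:1]/C>>C[N:8]1[CH2:7][C@H:2](C)[C@@H:1](C)[N:5]1C(=O)C(F)(F)F`? As drawn, from left to right, this step is a 1,3-dipolar cycloaddition of an azomethine imine to an alkene. Two bonds form, you can see: C7-C2 and N5-C1. And the bonds already in place? C7-N8 drops to a single bond, and C2-C1 drops to a single bond. What are the two molecules, then? One is an open chain with two nitrogens joined to each other. N8 bears a formal positive charge, a methyl group and the double bond to C7, a methylene carbon. N5 bears a formal negative charge and a carbonyl carbon, which in turn carries the trifluoromethyl group. The other molecule is the alkene: C1 and C2 are joined by the double bond, each carries one methyl group and one hydrogen, and you find the two methyl groups trans across that bond. What do you have in the product? A five-membered ring runs through N8, C7, C2, C1 and N5, and both nitrogens are neutral. C1 and C2 are now stereocentres, each still bearing its methyl group. Every structure stays as optimised in the gas phase; a solvent model changes the energy alone; barriers are heights above the separated molecules; every barrier here is an electronic energy at B3LYP-D3(BJ)/def2-SVP. This step has a barrier of 4.8 kcal/mol in the gas phase and one of 7.1 kcal/mol in a conductor-like polarizable continuum model of acetonitrile: a change of +2.3 kcal/mol. In the class as counted, 221 steps, the same change of medium shifts the barrier by +3.0 kcal/mol in the median, and by +1.4 kcal/mol to +5.1 kcal/mol in eight of ten; this step, itself counted, lies within that span. When a further step of the class is taken up, to get the barrier in the conductor-like model of acetonitrile, add 3.0 kcal/mol to the one in the gas phase, plus or minus 2.1 kcal/mol, the span's greatest distance from the median; such a margin leaves the continuum model's own error aside; at 2.1 kcal/mol the margin is over half of the median's 3.0 kcal/mol: the rule says which way the barrier shifts rather than how far. On the present step 4.8 kcal/mol plus 3.0 kcal/mol comes out at 7.8 kcal/mol, while the conductor-like model of acetonitrile gives 7.1 kcal/mol; the gap, 0.7 kcal/mol, lies inside the margin; with nothing added the gap would be 2.3 kcal/mol.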